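How close can a forecast from the structures alone come to the barrier and the transition state of this step?

The forecaster could see the structures, the bonds that change, the level and the medium, and it could see no number of the calculation. The step drawn for the forecaster is `CCC[CH2:6][C@H:3](C)[O:9][C:2](SC)=[S:1]>>CCC/[CH:6]=[CH:3]/C.CS[C:2](=[O:9])[SH:1]`. The step drawn here, read from left to right, is a Chugaev elimination. On the left, S1 is double-bonded to C2, and C2 also carries O9 and a methylthio group. O9 is joined to C3, C3 bears a methyl group and is joined to C6, and C6 carries H6 and a propyl group. On the right, C6 and C3 are joined by a double bond, and C2 carries O9 as a double bond and S1 with the former H6 on it. H6-S1 forms, while H6-C6 and C3-O9 break. The reacting atoms S1, C2, O9, C3, C6 and H6 form a ring of six atoms at the transition state.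

The forecaster pictured S1 reaching over to H6 as C3-O9 let go. The forecaster thought that the broken bonds would be only partly paid back by the new H6-S1 bond and the developing double bond. It reasoned that the soft sulfur would be a good hydrogen acceptor, and that the thiocarbonyl group would rearrange readily into the carbonyl. The forecaster assumed that the methyl group on C3 would stabilise the partial positive charge building there. It concluded that these points would fix its figure for the barrier. The forecaster expected C3-O9 to stretch well ahead of the hydrogen transfer. H6 should sit nearer the middle of its transfer, with H6-S1 clearly longer than a finished bond. The forecaster concluded that both key motions would be part way along, and that the transition state would sit centrally on the path.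

Now to the computed structures and energies. Throughout what comes next, the level is PBE0-D3(BJ)/def2-TZVP//B3LYP-D3(BJ)/def2-SVP in the gas phase, the energies are given in electronic energy and a barrier is counted from the minimum at the reactant end of the path, unless something else is named. The climb to the saddle point is a barrier that comes to 34.7 kcal/mol in electronic energy above the minimum at the reactant end of the path at PBE0-D3(BJ)/def2-TZVP//B3LYP-D3(BJ)/def2-SVP in the gas phase. The blind forecast of 35.5 kcal/mol for the barrier in electronic energy above the minimum at the reactant end of the path at PBE0-D3(BJ)/def2-TZVP//B3LYP-D3(BJ)/def2-SVP in the gas phase turned out 0.8 kcal/mol too high, which counts as a hit. Across the whole step the calculation has an 8.9 kcal/mol reaction energy in electronic energy between the minima at the two ends of the path at PBE0-D3(BJ)/def2-TZVP//B3LYP-D3(BJ)/def2-SVP in the gas phase.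

The saddle point itself has a single imaginary frequency of 365i cm-1. Take the carbon-oxygen bond: the optimised structure has a C3-O9 distance of 1.46 Å at the reactant end of the path and a C3-O9 distance of 2.13 Å at the transition state. The forecast of 2.00 Å for C3-O9 turned out 0.13 Å too short, which counts as a hit. The hydrogen's old partner shows an H6-C6 distance of 1.10 Å at the reactant end of the path and an H6-C6 distance of 1.21 Å at the transition state. On the sulfur side, the path has an H6-S1 distance of 1.35 Å at the product end of the path and an H6-S1 distance of 1.87 Å at the transition state. The forecast of 1.65 Å for H6-S1 turned out 0.22 Å too short.

Lengths are one measure, and bond orders are another. Here, the charges are IAO charges and the bond orders are of Wiberg's kind, in the IAO basis, at B3LYP-D3(BJ)/def2-SVP. The saddle point has H6-S1 with a bond order of 0.27 at the transition state, H6-C6 with a bond order of 0.62 and C3-O9 with a bond order of 0.27. Around the ring stand C6-C3 with a bond order of 1.28, O9-C2 with a bond order of 1.52 and C2-S1 with a bond order of 1.30. The oxygen's charge is worth a look too: the path has O9 with a charge of -0.31 e at the reactant end of the path and O9 with a charge of -0.44 e at the transition state.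

How far has each bond come? C3-O9 stands at 69% of its change in bond order. H6-C6 stands at 34% of its change in bond order. H6-S1 stands at 28% of its change in bond order. The three forming and breaking bonds have made 44% of their change in bond order on average. On its place along the path, the blind forecast that the transition state would be central holds: the saddle point is central.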